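How high is the barrier of the step below, and how far does that number differ from level to level?

The step as drawn is `FC(F)[CH2:8][OH:3].C[Si](C)(C)C[N:6]=[CH2:2]>>FC(F)[CH:8]=[O:3].C[Si](C)(C)C[NH:6][CH3:2]`. On the left, C8 carries a difluoromethyl group, H8 and O3, and O3 carries H3. In the second molecule, N6 carries a trimethylsilylmethyl group and is double-bonded to C2, a methylene end. On the right, C8 and O3 are joined by a double bond in `[O:3]=[CH:8]C(F)F`, and `[CH3:2][NH:6]C[Si](C)(C)C` has the former H3 on N6 and the former H8 on C2. Two bonds form, H8-C2 and H3-N6, and two break, H8-C8 and O3-H3. Then C8-O3 rises to a double bond and C2-N6 drops to a single bond. As drawn, from left to right, this step is an uncatalysed transfer of two hydrogens from an alcohol to an imine.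

The saddle point of this step and the minima on both sides were optimised at B3LYP-D3(BJ)/def2-SVP in the gas phase; each other level here is a single point on those geometries. Three things are open. How high above the separated molecules does the saddle point lie? What reaction energy belongs to the step? And by how much does each single-point level differ from the level of the geometry?

Unless something else is named, an energy here is an electronic energy at B3LYP-D3(BJ)/def2-SVP in the gas phase and a barrier is counted from the separated molecules. The calculation places the saddle point at a barrier of 17.6 kcal/mol at B3LYP-D3(BJ)/def2-SVP in the gas phase, in electronic energy, above the separated molecules. The step itself comes out with a reaction energy of 1.6 kcal/mol at B3LYP-D3(BJ)/def2-SVP in the gas phase, in electronic energy, between the separate, relaxed molecules of the two sides.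

The next level is B3LYP/6-31G(d). It yields a barrier of 25.1 kcal/mol at B3LYP/6-31G(d)//B3LYP-D3(BJ)/def2-SVP in the gas phase, in electronic energy, above the separated molecules. For the two sides of the step it yields a reaction energy of 0.8 kcal/mol at B3LYP/6-31G(d)//B3LYP-D3(BJ)/def2-SVP in the gas phase, in electronic energy, between the separate, relaxed molecules of the two sides. With B3LYP-D3(BJ)/def2-SVP as the reference, B3LYP/6-31G(d)//B3LYP-D3(BJ)/def2-SVP gives a barrier, counted from the separated molecules, that is 7.5 kcal/mol higher, in electronic energy in the gas phase.

The pair that comes next shares one functional and differs in basis set. The first of the pair gives a barrier of 16.6 kcal/mol at PBE0-D3(BJ)/def2-SVP//B3LYP-D3(BJ)/def2-SVP in the gas phase, in electronic energy, above the separated molecules. Beside it stands a reaction energy of 1.4 kcal/mol at PBE0-D3(BJ)/def2-SVP//B3LYP-D3(BJ)/def2-SVP in the gas phase, in electronic energy, between the separate, relaxed molecules of the two sides. With B3LYP-D3(BJ)/def2-SVP as the reference, PBE0-D3(BJ)/def2-SVP//B3LYP-D3(BJ)/def2-SVP moves the barrier, counted from the separated molecules, by no more than 1.0 kcal/mol, in electronic energy in the gas phase: the two values count as about the same.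

The second of the pair gives a barrier of 21.6 kcal/mol at PBE0-D3(BJ)/def2-TZVP//B3LYP-D3(BJ)/def2-SVP in the gas phase, in electronic energy, above the separated molecules. Beside it stands a reaction energy of 2.4 kcal/mol at PBE0-D3(BJ)/def2-TZVP//B3LYP-D3(BJ)/def2-SVP in the gas phase, in electronic energy, between the separate, relaxed molecules of the two sides. With B3LYP-D3(BJ)/def2-SVP as the reference, PBE0-D3(BJ)/def2-TZVP//B3LYP-D3(BJ)/def2-SVP gives a barrier, counted from the separated molecules, that is 4.0 kcal/mol higher, in electronic energy in the gas phase.

The remaining level is ωB97X-D/def2-SVP. The saddle point there comes to a barrier of 21.9 kcal/mol at ωB97X-D/def2-SVP//B3LYP-D3(BJ)/def2-SVP in the gas phase, in electronic energy, above the separated molecules. The step as a whole has a reaction energy of 0.5 kcal/mol at ωB97X-D/def2-SVP//B3LYP-D3(BJ)/def2-SVP in the gas phase, in electronic energy, between the separate, relaxed molecules of the two sides. With B3LYP-D3(BJ)/def2-SVP as the reference, ωB97X-D/def2-SVP//B3LYP-D3(BJ)/def2-SVP gives a barrier, counted from the separated molecules, that is 4.3 kcal/mol higher, in electronic energy in the gas phase. Outside that comparison, ωB97M-V/def2-TZVP, which benchmarks usually find more accurate, gives this step a barrier of 29.1 kcal/mol on the same geometries.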